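`O=[c:4]1[o:5][c:9](-c2ccc(Cl)cc2)[n:8][s:7]1>>O=[C:4]=[O:5].Clc1ccc([C:9]#[N+:8][S-:7])cc1`

`O=[c:4]1[o:5][c:9](-c2c(F)c(F)c(F)c(F)c2F)[n:8][s:7]1>>O=[C:4]=[O:5].Fc1c(F)c(F)c([C:9]#[N+:8][S-:7])c(F)c1F`

As drawn, from left to right, either reaction is a loss of carbon dioxide from a 1,3,4-oxathiazol-2-one to a nitrile sulfide.

Same in both the 4-chlorophenyl member and the pentafluorophenyl member: a five-membered ring of one sulfur, one nitrogen, one oxygen and two carbons. Going round it: C4, O5, C9, N8, S7, then back to C4. C4 is the carbonyl carbon, with its exocyclic oxygen, and sits between O5 and S7. C9 sits between O5 and N8.

Now the bonds. Two ring bonds break, C9-O5 and S7-C4, and no bond forms between atoms that were apart. The ring therefore falls into two fragments. As drawn, C9-N8 rises to a triple bond and C4-O5 rises to a double bond.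

The one group that changes is the aryl group on C9: a 4-chlorophenyl group in one member, with the chlorine para to the attachment point, and a pentafluorophenyl group in the other, with fluorine on all five open ring positions. The group sits directly on C9. C9 is a reacting atom, one end of the breaking C9-O5 bond. The chlorine and the fluorines are further off, out on the aryl ring.

Products: C4, O5 and the exocyclic oxygen leave as carbon dioxide. The other fragment is the nitrile sulfide, an open chain running from the aryl group through C9 and N8 to S7. It keeps the nitrogen-sulfur bond of the ring, with a formal plus charge on N8 and a formal minus charge on S7.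

Every barrier below is an electronic energy in the gas phase; the two barriers have the same kind of zero: the reactant at its lowest located minimum; which barrier is the lower is said only for gaps over 1.0 kcal/mol; one set of geometries, from B3LYP-D3(BJ)/def2-SVP, serves both levels. The 4-chlorophenyl member's barrier stands at 34.2 kcal/mol and the pentafluorophenyl member's at 33.2 kcal/mol at B3LYP-D3(BJ)/def2-SVP; with 1.0 kcal/mol between the two, the barriers are too close to call. At ωB97M-V/def2-TZVP, the 4-chlorophenyl member has a barrier of 42.0 kcal/mol and the pentafluorophenyl member one of 40.9 kcal/mol; the gap is 1.1 kcal/mol, and the lower barrier is the pentafluorophenyl member's. The barriers move by +7.8 kcal/mol for the 4-chlorophenyl member and by +7.7 kcal/mol for the pentafluorophenyl member between B3LYP-D3(BJ)/def2-SVP and ωB97M-V/def2-TZVP; the gap, the pentafluorophenyl member's barrier less the 4-chlorophenyl member's, goes from -1.0 kcal/mol to -1.1 kcal/mol: a move of 0.1 kcal/mol. With 189 pairs of 157 reactions of this class counted, barriers move by 7.5 kcal/mol in the median, gaps by 0.4 kcal/mol, each taken without its sign; in eight of ten pairs the gap moves by 1.0 kcal/mol at most; of the 73 pairs whose gap is called at B3LYP-D3(BJ)/def2-SVP, the order at ωB97M-V/def2-TZVP is the same in 71, the reverse in none and too close to call in 2; this pair is one of those counted. When a further pair of the class is taken up, the gap at ωB97M-V/def2-TZVP is estimated as the gap at B3LYP-D3(BJ)/def2-SVP, plus or minus 1.0 kcal/mol in eight cases of ten; a barrier by itself moves by 7.5 kcal/mol in the median, at least twice as far as a gap (0.4 kcal/mol); these numbers leave aside how near either level comes to the truth. This pair's own move of the gap, 0.1 kcal/mol, lies within the 1.0 kcal/mol that covers eight cases of ten; and an order that cannot be called at B3LYP-D3(BJ)/def2-SVP is called at ωB97M-V/def2-TZVP: the lower barrier is the pentafluorophenyl member's.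

How often such an estimate holds was counted on some computed cases of the class; for further cases it may hold less often.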